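`CC(C)(C)/[CH:3]=[CH:8]\[CH2:1][SiH3:4]`

A series can be trusted only once it is clear what was held fixed and what was changed. One position changes here, the group on C3, and five groups are tried on it: tert-butyl, phenyl, methyl, 4-acetylphenyl and 4-methoxyphenyl. The partners as drawn are `CC(C)(C)/[CH:3]=[CH:8]\[CH2:1][SiH3:4]` for tert-butyl, `[SiH3]C/C=C\c1ccccc1` for phenyl and `C/C=C\C[SiH3]` for methyl, then `CC(=O)c1ccc(/C=C\C[SiH3])cc1` for 4-acetylphenyl and `COc1ccc(/C=C\C[SiH3])cc1` for 4-methoxyphenyl.

What stays fixed? Each molecule holds a chain of three carbons, C1, C8 and C3, with a double bond between C3 and C8 and a silyl group, Si4, on C1. The tert-butyl case, written with labels, is `CC(C)(C)/[CH:3]=[CH:8]\[CH2:1][SiH3:4]>>CC(C)(C)[C@@H:3]([CH:8]=[CH2:1])[SiH3:4]`, and the four other members carry the same labels on the same chain. Si4 leaves C1 and arrives at C3, at the other end of the chain. Si4-C3 is the new bond and Si4-C1 breaks. C1-C8 rises to a double bond and C8-C3 drops to a single bond. Those four bonds are the whole list of what changes.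

Where does the variation sit? The varied group stands directly on C3, the atom that takes up Si4, and two bonds away from C1, the atom that gives it up. As drawn, C1, C8 and Si4 keep the same hydrogens in every member. The groups fall into two sets. Tert-butyl and methyl each join C3 through a saturated carbon, which carries three methyl groups in the one and three hydrogens in the other. Phenyl, 4-acetylphenyl and 4-methoxyphenyl each bring a ring of six carbon atoms. One ring carbon is bonded to C3, and so the double bond of the chain stands next to the ring. Two of these rings differ from phenyl at one place, the ring position opposite the chain, which holds an acetyl group in one and a methoxy group in the other.

Three things have to be known now. How high is the climb from reactant to transition state for each group? What does the structure at the transition state look like? And which quantity changes along with the climb?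

An energy means nothing until its convention is stated: energies are given in electronic energy at ωB97M-V/def2-TZVP//B3LYP-D3(BJ)/def2-SVP in the gas phase, unless something else is named, and a barrier is counted from the reactant at its lowest located minimum. Does a ring on C3 differ from a saturated group there? Take one member from each set. The barrier in electronic energy above the reactant at its lowest located minimum at ωB97M-V/def2-TZVP//B3LYP-D3(BJ)/def2-SVP in the gas phase for the phenyl member, 48.5 kcal/mol, is lower than that for the tert-butyl member, 50.3 kcal/mol. Do the two remote ring positions matter as well? Here, the barrier in electronic energy above the reactant at its lowest located minimum at ωB97M-V/def2-TZVP//B3LYP-D3(BJ)/def2-SVP in the gas phase for the 4-methoxyphenyl member, 49.1 kcal/mol, is higher than that for the 4-acetylphenyl member, 47.8 kcal/mol. The member still open is methyl, with a barrier for the methyl member of 49.9 kcal/mol in electronic energy above the reactant at its lowest located minimum at ωB97M-V/def2-TZVP//B3LYP-D3(BJ)/def2-SVP in the gas phase. How wide is the whole span? The calculation has a range of 2.5 kcal/mol between the lowest and the highest value of the barrier in electronic energy above the reactant at its lowest located minimum at ωB97M-V/def2-TZVP//B3LYP-D3(BJ)/def2-SVP in the gas phase in the series. A second set of barriers stands beside these, with a range of 4.8 kcal/mol between the lowest and the highest value of the barrier in electronic energy above the reactant at its lowest located minimum at B3LYP-D3(BJ)/def2-SVP in the gas phase in the series.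

How do the two sides of the step compare in energy? Each product has Si4 on C3 and a double bond between C8 and C1. For tert-butyl the calculation has a reaction energy of 0.3 kcal/mol in electronic energy between the separate, relaxed molecules of the two sides at ωB97M-V/def2-TZVP//B3LYP-D3(BJ)/def2-SVP in the gas phase for the tert-butyl member. Methyl comes with a reaction energy of 2.5 kcal/mol in electronic energy between the separate, relaxed molecules of the two sides at ωB97M-V/def2-TZVP//B3LYP-D3(BJ)/def2-SVP in the gas phase for the methyl member. Among the rings, there is a reaction energy of 3.3 kcal/mol in electronic energy between the separate, relaxed molecules of the two sides at ωB97M-V/def2-TZVP//B3LYP-D3(BJ)/def2-SVP in the gas phase for the phenyl member. The acetyl group on the ring brings a reaction energy of 3.2 kcal/mol in electronic energy between the separate, relaxed molecules of the two sides at ωB97M-V/def2-TZVP//B3LYP-D3(BJ)/def2-SVP in the gas phase for the 4-acetylphenyl member. The methoxy group on the ring brings a reaction energy of 3.7 kcal/mol in electronic energy between the separate, relaxed molecules of the two sides at ωB97M-V/def2-TZVP//B3LYP-D3(BJ)/def2-SVP in the gas phase for the 4-methoxyphenyl member.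

Now the transition state itself, and for that the measures have to be defined: the bond orders are of Wiberg's kind, in the IAO basis and the charges are IAO charges, at B3LYP-D3(BJ)/def2-SVP. Where on the path does the saddle point stand? The transition state is central in all five members. Which of the two bonds to Si4 has come further? For the tert-butyl group, Si4-C1 stands at 72% of its change in bond order at the transition state of the tert-butyl member, and Si4-C3 stands at 26% of its change in bond order. Methyl has the same two bonds to report: Si4-C1 stands at 74% of its change in bond order at the transition state of the methyl member, and Si4-C3 stands at 25% of its change in bond order. With a ring on C3, Si4-C1 stands at 77% of its change in bond order at the transition state of the 4-acetylphenyl member, and Si4-C3 stands at 22% of its change in bond order. The methoxy case answers in one clause: Si4-C1 is further along than Si4-C3 at the transition state of the 4-methoxyphenyl member.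

Bond orders are one view of the breaking bond, and its length is another, readable for all five members at once. In rising order of the length of Si4-C1 at the transition state: the tert-butyl member, 2.33 Å; the methyl member, 2.37 Å; the 4-methoxyphenyl member, 2.41 Å, and the phenyl member, 2.41 Å, and the 4-acetylphenyl member, 2.43 Å, about the same. Does the barrier go along with the length of Si4-C1 at the transition state?

Among the five members, in every pair that differs in both, the lower barrier in electronic energy above the reactant at its lowest located minimum at ωB97M-V/def2-TZVP//B3LYP-D3(BJ)/def2-SVP in the gas phase goes with the longer Si4-C1 distance at the transition state; in one further pair the barrier differs though that distance does not.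

The charge on C1, the atom that Si4 leaves, comes next. The two saturated groups come with a charge of -0.46 e on C1 at the transition state of the tert-butyl member and a charge of -0.45 e on C1 at the transition state of the methyl member. For the three ring groups the calculation has a charge of -0.43 e on C1 at the transition state of the 4-methoxyphenyl member, a charge of -0.42 e on C1 at the transition state of the phenyl member and a charge of -0.40 e on C1 at the transition state of the 4-acetylphenyl member. Does the barrier go along with the charge on C1 at the transition state?

Among the five members, in every pair that differs in both, the lower barrier in electronic energy above the reactant at its lowest located minimum at ωB97M-V/def2-TZVP//B3LYP-D3(BJ)/def2-SVP in the gas phase goes with the less negative charge on C1 at the transition state.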